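In `O=[c:4]1[o:2][n:5][c:3](-[c:8]2ccc(-c3ccc(F)cc3)s2)[o:9]1>>O=[C:4]=[O:2].Fc1ccc(-c2cc[c:8]([N:5]=[C:3]=[O:9])s2)cc1`, C8-N5 forms, while C8-C3, N5-O2 and C4-O9 break. The reactant as drawn holds a five-membered ring of C3, O9, C4, O2 and N5. C3 carries the thiophene carbon C8, and C4 carries an exocyclic oxygen. On the product side, C3-O9 rises to a double bond and O2-C4 rises to a double bond. C4 departs with O2 and the exocyclic oxygen as `O=C=O`, and N5 ends up on C8 and doubly bonded to C3 in `O=C=Nc1ccc(-c2ccc(F)cc2)s1`. The fluorophenyl ring on the thiophene keeps all its bonds.

The step drawn here, read from left to right, is a loss of carbon dioxide from a dioxazolone to an isocyanate (the Lossen type).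

The saddle point and the minima on both sides were optimised at B3LYP-D3(BJ)/def2-SVP. How high does the saddle point stand on these structures, and what energy separates the two sides of the step? Here the level is B3LYP-D3(BJ)/def2-SVP in the gas phase, energies are told in electronic energy and a barrier is measured from the reactant at its lowest located minimum, save where something else is named. The climb from the ring to the saddle point comes out as a 40.3 kcal/mol barrier above the reactant at its lowest located minimum, in electronic energy at B3LYP-D3(BJ)/def2-SVP in the gas phase. For the whole step, the calculation has a -39.0 kcal/mol reaction energy between the separate, relaxed molecules of the two sides, in electronic energy at B3LYP-D3(BJ)/def2-SVP in the gas phase.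

What remains open is how far these numbers differ from level to level on the same set of structures. What does a single point at B3LYP-D3(BJ)/def2-TZVP yield, with the functional kept and the basis set changed? For the saddle point it yields a 36.3 kcal/mol barrier above the reactant at its lowest located minimum, in electronic energy at B3LYP-D3(BJ)/def2-TZVP//B3LYP-D3(BJ)/def2-SVP in the gas phase. The two sides of the step stand at a -42.2 kcal/mol reaction energy between the separate, relaxed molecules of the two sides, in electronic energy at B3LYP-D3(BJ)/def2-TZVP//B3LYP-D3(BJ)/def2-SVP in the gas phase. From B3LYP-D3(BJ)/def2-SVP to B3LYP-D3(BJ)/def2-TZVP//B3LYP-D3(BJ)/def2-SVP the barrier, counted from the reactant at its lowest located minimum, falls by 4.0 kcal/mol; both barriers are in electronic energy in the gas phase.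

And what of ωB97X-D/def2-SVP, where the basis set is the one used for the geometries and the functional is changed? The saddle point here comes out at a 48.1 kcal/mol barrier above the reactant at its lowest located minimum, in electronic energy at ωB97X-D/def2-SVP//B3LYP-D3(BJ)/def2-SVP in the gas phase. The two sides of the step stand at a -38.0 kcal/mol reaction energy between the separate, relaxed molecules of the two sides, in electronic energy at ωB97X-D/def2-SVP//B3LYP-D3(BJ)/def2-SVP in the gas phase. From B3LYP-D3(BJ)/def2-SVP to ωB97X-D/def2-SVP//B3LYP-D3(BJ)/def2-SVP the barrier, counted from the reactant at its lowest located minimum, rises by 7.8 kcal/mol; both barriers are in electronic energy in the gas phase. Outside that comparison, ωB97M-V/def2-TZVP, which benchmarks usually find more accurate, gives this step a barrier of 44.1 kcal/mol and a reaction energy of -35.4 kcal/mol on the same geometries.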